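`C[C:9](N)([NH2:8])[CH2:2][C:6](N)=[CH2:7]`

The ring of atoms in which the bonds change has six members at the saddle point, C7, C6, C2, C9, N8 and H8, and the step is drawn as `C[C:9](N)([NH2:8])[CH2:2][C:6](N)=[CH2:7]>>N[C:6]([CH3:7])=[CH2:2].[H]/[N:8]=[C:9](\C)N`. The steps classed with this one are steps that start from one molecule, taken from two public data sets and computed anew; they share one pattern of bonds with it: a carbon-hydrogen bond forms, a carbon-carbon bond breaks, a hydrogen-nitrogen bond breaks, a carbon-carbon single bond becomes a double bond, a carbon-nitrogen single bond becomes a double bond and a carbon-carbon double bond becomes a single bond. For the class it counts which bonds change and which of them share an atom, nothing else in the molecule; no member has more than 10 non-hydrogen atoms.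

The reactant, `[CH2:7]=[C:6](N)[CH2:2][C:9](C)(N)[NH2:8]`, is a single open chain. C9 bears a methyl group, an unlabelled amino group, the amino nitrogen N8 with its hydrogen H8, and the methylene carbon C2. C2 links C9 to C6, and C6 bears an amino group of its own and a double bond to the methylene end C7. H8 changes partner from nitrogen to carbon: C7-H8 forms and N8-H8 breaks. C9-C2 breaks as well, which splits the chain into two molecules. C9-N8 rises to a double bond, C6-C2 rises to a double bond, and C7-C6 drops to a single bond. The products are `[CH2:2]=[C:6]([CH3:7])N`, in which C7 is a new methyl carbon and C2 a new methylene end, and `[H]/[N:8]=[C:9](\C)N`, an amidine in which N8 bears one hydrogen and C9 bears the methyl group and the unlabelled amino group.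

The two barriers told here count from the minimum at the reactant end of the path; in this class one molecule passes through the saddle point; all at B3LYP-D3(BJ)/def2-SVP in the gas phase, the geometries and harmonic frequencies too. Vibrations keep half a quantum each even at absolute zero: the zero-point energy; its change on the way to the saddle point goes into the barrier. This step's barrier is 40.8 kcal/mol in electronic energy and 35.8 kcal/mol with zero-point energy: a correction of -5.0 kcal/mol. The class is counted over 44 steps: their median correction is -4.6 kcal/mol, and four in five of them fall between -5.4 kcal/mol and -3.5 kcal/mol; the step told here lies inside that range. To estimate a further step of this class, take 4.6 kcal/mol off its electronic barrier and expect to be within 1.1 kcal/mol, as for at least four in five counted steps. Checked on this step itself: 36.2 kcal/mol from the rule, 35.8 kcal/mol from the calculation, a distance of 0.4 kcal/mol, inside the margin.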